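`O=[C:6]1[O:4][CH2:8][C@H:7]1c1ccccn1>>O=[C:6]=[O:4].c1ccc([CH:7]=[CH2:8])nc1`

`CCC[C@H:7]1[CH2:8][O:4][C:6]1=O>>CCC[CH:7]=[CH2:8].O=[C:6]=[O:4]`

The two reactions shown share their class: either one, taken from left to right as drawn, is a loss of carbon dioxide from a beta-lactone ([2+2] cycloreversion to an alkene).

One group is changed between the two structures: the 2-pyridyl member has a 2-pyridyl ring on C7 where the propyl member has a straight propyl chain. On the left of each reaction stands one molecule, a four-membered lactone ring. Reading round that ring gives C6, which carries the carbonyl oxygen, then O4, then the methylene carbon C8, then C7, which is bonded to C6. On the right stand two molecules: carbon dioxide, and an alkene that carries the changed group. For both members the drawing asks for the same bond changes. C7-C6 breaks and C8-O4 breaks. C7-C8 rises to a double bond, and O4-C6 rises to a double bond, so that carbon dioxide holds C6, O4 and the former carbonyl oxygen. The group is bonded directly to C7 on both sides: on the left C7 is a ring carbon, and on the right it is an alkene carbon, with C8 as the methylene end. In the 2-pyridyl member the attachment is through the pyridine carbon next to the ring nitrogen; in the propyl member it is through the end carbon of the chain.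

Neither the kind of energy nor the medium changes: each number is an electronic reaction energy in the gas phase; a difference of 1.0 kcal/mol or less is too close to call; above that, the lower reaction energy is the more negative or less positive one; the same structures, those optimised at B3LYP-D3(BJ)/def2-SVP, are used at both levels; for both members the reaction energy is taken between the separate, relaxed molecules of the two sides, right-hand side less left-hand side.

At B3LYP/def2-SVP the 2-pyridyl member shows a reaction energy of -16.7 kcal/mol, the propyl member one of -12.9 kcal/mol; the 2-pyridyl member's reaction energy is the lower of the two, by 3.8 kcal/mol.

Taken at B3LYP-D3(BJ)/def2-SVP, the reaction energy is -13.0 kcal/mol in the 2-pyridyl member's case and -9.8 kcal/mol in the propyl member's, so that the 2-pyridyl member lies 3.2 kcal/mol lower.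

On paper, the propyl member's reaction forwards and the 2-pyridyl member's backwards add up to an exchange, whose energy is the propyl member's reaction energy less the 2-pyridyl member's.

The shifts from B3LYP/def2-SVP to B3LYP-D3(BJ)/def2-SVP are +3.7 kcal/mol (the 2-pyridyl member) and +3.1 kcal/mol (the propyl member); the difference was +3.8 kcal/mol and becomes +3.2 kcal/mol: a change of 0.6 kcal/mol.

For 196 counted pairs from 106 reactions of the class, a pair's difference changes by a median of 0.2 kcal/mol, against 4.1 kcal/mol for a reaction energy alone, both as sizes; in eight pairs out of ten the change is 0.6 kcal/mol or less; 140 pairs can be ranked at B3LYP/def2-SVP, and at B3LYP-D3(BJ)/def2-SVP the ranking is unchanged in 138, reversed in none and lost, as too close, in 2; this pair was itself counted for the class.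

If a further pair from the class is to be judged, carry the difference at B3LYP/def2-SVP over unchanged; eight times out of ten the difference at B3LYP-D3(BJ)/def2-SVP lies within 0.6 kcal/mol of that; in 138 of the 140 ranked pairs the lower member stays the same; for a single reaction energy the median shift is 4.1 kcal/mol: at least twice a difference's 0.2 kcal/mol; what is measured is the change of level, not the error of either level.

Carried over unchanged, this pair's difference would be off by 0.6 kcal/mol, within the 0.6 kcal/mol allowed; the ranking is the same both times: the 2-pyridyl member lies lower at B3LYP/def2-SVP and at B3LYP-D3(BJ)/def2-SVP.

How often such an estimate holds was counted on some computed cases of the class; for further cases it may hold less often.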